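A: The forecaster saw the structures, the bonds that change, the level, the medium and the question. It saw no number of the calculation.

B: Then draw the step.

A: The step runs `COC(OC)/[CH:5]=[CH:9]/[CH2:2][S:1][C:7]#[N:6]>>COC(OC)[C@H:5]([CH:9]=[CH2:2])[N:6]=[C:7]=[S:1]`.

B: What kind of step is that?

A: The step drawn here, read from left to right, is a [3,3]-sigmatropic rearrangement of an allylic cyanate or thiocyanate to an isocyanate or isothiocyanate.

B: Read the drawing for me, atom by atom.

A: C2 carries S1, S1 carries C7, and C7 ends in a triple bond to N6. C2 is also bonded to C9, C9 is joined by a double bond to C5, and C5 bears the carbon with the two methoxy groups. N6-C5 forms and S1-C2 breaks. C9-C5 drops to a single bond and N6-C7 drops to a double bond, while C2-C9 and C7-S1 each rise to a double bond. The reacting atoms S1, C7, N6, C5, C9 and C2 form a ring of six atoms at the transition state.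

B: What did the forecaster make of the sulfur end and the nitrogen end?

A: The forecaster reasoned that the nitrogen end would be a good nucleophilic terminus. It judged the sulfur-carbon bond to be weak and long. It expected the sulfur-carbon bond to be already well stretched at the transition state, and it expected the nitrogen-carbon bond to be still quite long. The sulfur-carbon distance should be the longer of the two.

B: And the look of the transition state, and the height of the barrier?

A: The forecaster assumed an exothermic step, and it concluded that the transition state would be early. It thought the acetal carbon at C5 would slightly disfavour bond formation there. The forecaster reasoned that such rearrangements would run under mild heating, and it guessed its barrier from that.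

B: Now the calculation. Start with the bond that breaks.

A: In the calculation the path starts with an S1-C2 distance of 1.87 Å at the reactant end of the path, and the saddle point stands at an S1-C2 distance of 2.62 Å at the transition state. The forecast of 2.55 Å for S1-C2 proved 0.07 Å too short, which counts as a hit.

B: The bond that forms?

A: The path ends with an N6-C5 distance of 1.44 Å at the product end of the path, and the optimised saddle point has an N6-C5 distance of 2.13 Å at the transition state. The forecast of 2.25 Å for N6-C5 proved 0.12 Å too long, which counts as a hit.

B: How far have the bonds come at that point?

A: By bond order is meant the Wiberg bond order in the IAO basis, by charge the IAO charge, at B3LYP-D3(BJ)/def2-SVP. The saddle point carries an N6-C5 bond order of 0.30 at the transition state and an S1-C2 bond order of 0.31. The ring also holds a C7-S1 bond order of 1.53 and a C2-C9 bond order of 1.55. Next to these come an N6-C7 bond order of 2.39 and a C9-C5 bond order of 1.40.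

B: As a share of the whole change?

A: N6-C5 has covered 31% of the way to its product bond order, and S1-C2 has covered 67% of the way to its product bond order. The two forming and breaking bonds have made 49% of their change in bond order on average. The blind forecast that the transition state would be early does not hold: the transition state is central.

B: In what order do the bonds move?

A: Along the path N6-C5 lags behind S1-C2. Along the path the bonds change in one stage.

B: Where does charge sit on the atoms at the ends of the ring?

A: S1 starts with a charge of 0.22 e on S1 at the reactant end of the path, and the saddle point has a charge of 0.00 e on S1 at the transition state. For C5 the pair is a charge of -0.14 e on C5 at the reactant end of the path and a charge of -0.01 e on C5 at the transition state.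

B: Time for energies. What is the convention?

A: Here the level is PBE0-D3(BJ)/def2-TZVP//B3LYP-D3(BJ)/def2-SVP in the gas phase, energies are told in electronic energy and a barrier is measured from the reactant at its lowest located minimum, save where something else is named. The step as a whole comes to a -6.8 kcal/mol reaction energy between the reactant and the product, each at its lowest located minimum, in electronic energy at PBE0-D3(BJ)/def2-TZVP//B3LYP-D3(BJ)/def2-SVP in the gas phase.

B: What does a continuum medium do to the barrier?

A: Going from the gas phase to a conductor-like polarizable continuum model of acetonitrile at B3LYP-D3(BJ)/def2-SVP, in electronic energy, raises the barrier, counted from the reactant at its lowest located minimum, by 1.1 kcal/mol. Next, going from the gas phase to the SMD (solvation model based on density) continuum model of acetonitrile at B3LYP-D3(BJ)/def2-SVP, in electronic energy, moves the barrier, counted from the reactant at its lowest located minimum, by 0.1 kcal/mol: the two values count as about the same.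

B: And the barrier itself, across the levels?

A: The barrier in electronic energy above the reactant at its lowest located minimum in the gas phase, always with the saddle point and the minima on both sides as optimised at B3LYP-D3(BJ)/def2-SVP, comes to 17.8 kcal/mol at B3LYP-D3(BJ)/def2-SVP, 19.6 kcal/mol at B3LYP/6-31G(d), 17.1 kcal/mol at B3LYP-D3(BJ)/6-31G(d), 19.2 kcal/mol at B3LYP-D3(BJ)/def2-TZVP and 22.7 kcal/mol at PBE0-D3(BJ)/def2-TZVP. The blind forecast of 24.0 kcal/mol for the barrier in electronic energy above the reactant at its lowest located minimum at PBE0-D3(BJ)/def2-TZVP//B3LYP-D3(BJ)/def2-SVP in the gas phase proved 1.3 kcal/mol too high, which counts as a hit.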